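What could the forecaster see? The drawn structures, the bonds that change, the level and the medium. Every number of the calculation stayed hidden. I sit down in the same seat and read the drawing.

The step as drawn is `COC[NH2+:7][BH3-:8].C[C:1](c1ccoc1)=[O:9]>>COC[NH:7][BH2:8].C[C@H:1](c1ccoc1)[OH:9]`. The step drawn here, read from left to right, is a transfer of two hydrogens from an amine borane to a carbonyl group. In the drawing, partner A is `[BH3-:8][NH2+:7]COC`, which bears H7, H8, N7 and B8, and partner B is `C[C:1](=[O:9])c1ccoc1`, which bears C1 and O9.

I go through partner A. N7 carries a methoxymethyl group and H7. B8 carries H8. N7 is drawn with a formal plus charge and B8 with a formal minus charge. I go through partner B. It is a methyl ketone, and its carbonyl carbon C1 also carries a furan ring. That ring has five atoms, one of them oxygen.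

Which bonds must change? Two bonds form, H7-O9 and H8-C1. Two break, H7-N7 and B8-H8. C1-O9 drops to a single bond. N7 and B8 stay joined in the product. C1 ends up bearing the former H8, and O9 ends up bearing the former H7. Both formal charges are gone on the product side.

Now the forecaster's reasoning, starting with the barrier. The forecaster reasoned that conjugation with the furan ring would make C1 somewhat less electrophilic. It thought that the methyl group would also push electron density toward C1. It reasoned that the methoxymethyl group would make H7-N7 more acidic and would help H7 move. It also expected that group to make the hydrogens on boron slightly less hydridic. The forecaster concluded that these effects would roughly offset. The forecaster guessed a value for the barrier from that balance.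

The geometry came next in its reasoning. The forecaster expected the hydride move to C1 to lead and the proton move to lag. It reasoned that O9 would become strongly basic only as negative charge built on it after hydride addition. It expected H7 to stay close to N7 with only a modest stretch of H7-N7. It expected H7-O9 to be still long at the saddle point. The forecaster concluded that both transfers combined would put the transition state near the middle of the path.

Now the calculation, and energies enter here. The setting, unless another is named: free energy (low modes after Grimme, 1 atm), ωB97M-V/def2-TZVP//B3LYP-D3(BJ)/def2-SVP, the gas phase, with a barrier measured from the complex of the two partners.

How hard is it to bend each partner? Partner A asks for 25.0 kcal/mol of electronic energy to distort partner A into its transition-state shape at B3LYP-D3(BJ)/def2-SVP in the gas phase. Partner B asks for 18.3 kcal/mol of electronic energy to distort partner B into its transition-state shape at B3LYP-D3(BJ)/def2-SVP in the gas phase. Once the two bent partners face each other, the calculation has an electronic interaction energy of -40.2 kcal/mol between the two distorted partners at the transition state at B3LYP-D3(BJ)/def2-SVP in the gas phase.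

I turn to the heights. From the separated molecules I read a barrier of 3.2 kcal/mol above the separated molecules, in electronic energy at B3LYP-D3(BJ)/def2-SVP in the gas phase. For the free energy the calculation arrives at a barrier of 18.9 kcal/mol above the complex of the two partners, in free energy (low modes after Grimme, 1 atm) at ωB97M-V/def2-TZVP//B3LYP-D3(BJ)/def2-SVP in the gas phase. The blind forecast of 24.0 kcal/mol for the barrier in free energy (low modes after Grimme, 1 atm) above the complex of the two partners at ωB97M-V/def2-TZVP//B3LYP-D3(BJ)/def2-SVP in the gas phase came out 5.1 kcal/mol too high.

The step as a whole comes with a reaction energy that comes to -10.0 kcal/mol between the minima at the two ends of the path, in free energy (low modes after Grimme, 1 atm) at ωB97M-V/def2-TZVP//B3LYP-D3(BJ)/def2-SVP in the gas phase.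

How many stages does the path have? The path has a single stage. The saddle point carries a single imaginary frequency of 866i cm-1. Which bonds move in that mode? Of the stretching of the four forming and breaking bonds in the imaginary mode, H7-O9 makes up 32%, and of the stretching of the four forming and breaking bonds in the imaginary mode, H8-C1 makes up 30%. On the side of the breaking bonds, of the stretching of the four forming and breaking bonds in the imaginary mode, H7-N7 makes up 25%, and of the stretching of the four forming and breaking bonds in the imaginary mode, B8-H8 makes up 14%.

I take the lengths now, with H7 on N7 as my starting point. Partner A enters with an H7-N7 distance of 1.03 Å at the reactant end of the path. The optimised saddle point has an H7-N7 distance of 1.18 Å at the transition state. The forecast of 1.10 Å for H7-N7 came out 0.08 Å too short, which counts as a hit.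

I move to the oxygen end of that same hydrogen. The saddle point has an H7-O9 distance of 1.32 Å. The forecast of 1.65 Å for H7-O9 came out 0.33 Å too long. The alcohol ends with an H7-O9 distance of 0.97 Å at the product end of the path.

The other hydrogen is H8. On the reactant side I find a B8-H8 distance of 1.23 Å at the reactant end of the path. At the saddle point I find a B8-H8 distance of 1.38 Å at the transition state, and next to it an H8-C1 distance of 1.37 Å. The alcohol ends with an H8-C1 distance of 1.11 Å at the product end of the path.

Lengths alone leave me short of a scale, so I go to bond orders. The bond orders are of Wiberg's kind, in the IAO basis and the charges are IAO charges, at B3LYP-D3(BJ)/def2-SVP. For H7, the saddle point has a bond order of 0.55 for H7-N7 at the transition state and a bond order of 0.33 for H7-O9. For H8, it has a bond order of 0.49 for B8-H8 and a bond order of 0.44 for H8-C1. Between the heavier atoms it has a bond order of 1.28 for C1-O9 and a bond order of 0.92 for B8-N7.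

How far has each bond come? I take H7 again. H7-N7 has covered 33% of the way to its product bond order, and H7-O9 has covered 34% of the way to its product bond order. H7-O9 and H7-N7 are about equally far along at the transition state. I take H8 again. B8-H8 has covered 50% of the way to its product bond order at the transition state, and H8-C1 has covered 47% of the way to its product bond order. B8-H8 and H8-C1 are about equally far along at the transition state. One comparison across the two hydrogens remains: at the transition state, H7-N7 is less advanced than B8-H8. On average the four forming and breaking bonds stand at 41% of their change in bond order at the transition state. The blind forecast that the transition state would be central holds: the saddle point is central.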